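`CC(C)C/[CH:1]=[CH:2]/[CH2:4][SiH2:9]C>>CC(C)C[C@H:1]([SiH2:9]C)[CH:2]=[CH2:4]`

`C[SiH2:9][CH2:4]/[CH:2]=[CH:1]/c1ccc(F)cc1>>C[SiH2:9][C@H:1](c1ccc(F)cc1)[CH:2]=[CH2:4]`

One class holds both reactions shown: taken from left to right as drawn, either one is a 1,3-silyl shift of an allylsilane.

One group is all that separates the two drawings: the group on C1, an isobutyl group in the isobutyl member and a 4-fluorophenyl ring in the 4-fluorophenyl member. On the left-hand side of each reaction stands an allylsilane whose silicon, Si9, is attached to the methylene carbon C4, with C4 attached to the alkene carbon C2 and C1 at the other end of the alkene. On the right-hand side stands an isomer of that molecule, with a terminal vinyl group made of C2 and C4, and with C1 as a drawn stereocentre that bears the silicon, the vinyl group, one hydrogen and the changed group. In both members the right-hand side has a Si9-C1 bond that the left-hand side lacks, and the Si9-C4 bond is gone. C4-C2 rises to a double bond and C2-C1 drops to a single bond. On the left-hand side the changed group sits on C1, an alkene carbon, with C2 next along and C4 one atom beyond. On the right-hand side it sits on that same C1, now the carbon bonded to Si9. On both sides it is attached directly to an atom whose bonds change.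

Both reaction energies are defined alike: the difference between the reactant and the product, each at its lowest located minimum, with the left-hand side subtracted; the structures of reactants and products were optimised once, at B3LYP-D3(BJ)/def2-SVP, and both levels use them; neither the kind of energy nor the medium changes: each number is an electronic reaction energy in the gas phase; lower means more negative or less positive, and a lower member is named only where the two differ by more than 1.0 kcal/mol.

The isobutyl member has a reaction energy of 5.4 kcal/mol at B3LYP/def2-SVP, the 4-fluorophenyl member one of 8.7 kcal/mol: the isobutyl member is lower in reaction energy by 3.3 kcal/mol.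

At B3LYP-D3(BJ)/def2-SVP, 3.2 kcal/mol is computed as the reaction energy of the isobutyl member, 6.2 kcal/mol as that of the 4-fluorophenyl member; the isobutyl member's reaction energy is the lower of the two, by 3.0 kcal/mol.

The difference, the 4-fluorophenyl member's reaction energy less the isobutyl member's, is itself a reaction energy: that of a formal exchange, the 4-fluorophenyl member's reaction run forwards and the isobutyl member's run backwards.

The isobutyl member's reaction energy shifts by -2.2 kcal/mol between B3LYP/def2-SVP and B3LYP-D3(BJ)/def2-SVP; the 4-fluorophenyl member's shifts by -2.5 kcal/mol; the difference was +3.3 kcal/mol and becomes +3.0 kcal/mol: a change of 0.3 kcal/mol.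

From 186 reactions of this class 245 pairs were formed and counted: one reaction energy shifts by 2.2 kcal/mol and a pair's difference by 0.6 kcal/mol (median sizes); in eight pairs out of ten the difference changes by 1.2 kcal/mol at most; for the 117 pairs that can be ranked at B3LYP/def2-SVP, the ranking at B3LYP-D3(BJ)/def2-SVP is the same in 106, reversed in 1 and too close to call in 10; this pair was itself counted.

Looking ahead to the next pair of this class, no correction is applied: the difference at B3LYP/def2-SVP is taken over at B3LYP-D3(BJ)/def2-SVP, and eight times out of ten that misses by 1.2 kcal/mol or less; the ranking is kept in 106 of 117 ranked pairs; single reaction energies are shifted at least twice as much, 2.2 kcal/mol against 0.6 kcal/mol in the median; what is measured is the change of level, not the error of either level.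

For this pair the rule is off by 0.3 kcal/mol, a miss within the 1.2 kcal/mol that covers eight pairs in ten; and the isobutyl member keeps the lower reaction energy from B3LYP/def2-SVP to B3LYP-D3(BJ)/def2-SVP.

How often such an estimate holds was counted on some computed cases of the class; for further cases it may hold less often.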